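`FC(F)[CH2:3][OH:6].COc1ccccc1[C:4](C(F)(F)F)=[O:5]>>FC(F)[CH:3]=[O:6].COc1ccccc1[C@H:4](C(F)(F)F)[OH:5]`

`FC(F)[CH2:3][OH:6].FC(F)(F)[C:4](C1OCCO1)=[O:5]>>FC(F)[CH:3]=[O:6].FC(F)(F)[C@@H:4](C1OCCO1)[OH:5]`

Each of the two reactions drawn here, read from left to right, is an uncatalysed transfer of two hydrogens from an alcohol to a carbonyl group.

Both the 2-methoxyphenyl member and the 1,3-dioxolan-2-yl member start from the same alcohol and give the same aldehyde. The alcohol is primary: C3 bears O6, two hydrogens, one of them H3, and a difluoromethyl group, and O6 bears H6. Its partner in each member is a ketone whose carbonyl carbon C4 is double-bonded to O5 and carries a trifluoromethyl group and one further group. In both members the H3-C3 bond and the O6-H6 bond break, and the H3-C4 bond and the H6-O5 bond form: H3 passes from carbon to carbon, H6 from oxygen to oxygen. C3-O6 rises to a double bond, and C4-O5 drops to a single bond. The one change from member to member is the further group, which sits directly on C4, an atom that receives a new bond. In the 2-methoxyphenyl member it is a benzene ring joined to C4 through a ring carbon, with a methoxy group on the neighbouring ring carbon. In the 1,3-dioxolan-2-yl member it is a saturated ring joined to C4 through the carbon between the two ring oxygens. This dioxolane ring has five atoms: three carbons and two oxygens. The products are the aldehyde, in which C3 bears one hydrogen and the difluoromethyl group, and in each member a secondary alcohol, in which C4 bears the former H3, O5 with the former H6 on it, the trifluoromethyl group and the group that differs.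

Which barrier is the lower is said only for gaps over 1.0 kcal/mol; the kind of energy and the level stay the same throughout: electronic energy, at B3LYP-D3(BJ)/def2-SVP; no structure is optimised anew in the solvent model: the geometries are the gas-phase ones; either member's barrier starts from the separated molecules.

The 2-methoxyphenyl member comes to a barrier of 19.5 kcal/mol in the gas phase, the 1,3-dioxolan-2-yl member to one of 18.4 kcal/mol; the gap is 1.1 kcal/mol, and the lower barrier is the 1,3-dioxolan-2-yl member's.

In a conductor-like polarizable continuum model of toluene one finds a barrier of 21.8 kcal/mol for the 2-methoxyphenyl member and of 20.3 kcal/mol for the 1,3-dioxolan-2-yl member; the gap is 1.5 kcal/mol, and the lower barrier is the 1,3-dioxolan-2-yl member's.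

With the change of medium the 2-methoxyphenyl member's barrier moves by +2.3 kcal/mol and the 1,3-dioxolan-2-yl member's by +1.9 kcal/mol; taken as the 1,3-dioxolan-2-yl member's barrier less the 2-methoxyphenyl member's, the gap is -1.1 kcal/mol in the gas phase and -1.5 kcal/mol in the conductor-like model of toluene, a move of 0.4 kcal/mol.

Taking the counted pairs of the class together, 271 pairs of 267 reactions, by size, the median move is 1.4 kcal/mol for a barrier and 0.2 kcal/mol for a gap, and eight gaps of ten move by 0.5 kcal/mol or less; the order that is called in the gas phase, in 163 pairs, stands in the conductor-like model of toluene in 144, is turned round in none and is too close to call in 19; this pair is among those counted.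

Should a further pair of this class come up, the gap in the conductor-like model of toluene is estimated as the gap in the gas phase, plus or minus 0.5 kcal/mol in eight cases of ten; a single barrier is another matter: its median move, 1.4 kcal/mol, is at least twice the gap's, 0.2 kcal/mol; these numbers leave aside how near the continuum model comes to the truth.

The gap of this pair moves by 0.4 kcal/mol, which lies within the 0.5 kcal/mol that covers eight cases of ten; the 1,3-dioxolan-2-yl member has the lower barrier in the gas phase and in the conductor-like model of toluene alike: the order holds.

How often such an estimate holds was counted on some computed cases of the class; for further cases it may hold less often.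

Outside that comparison, on the same geometries, the more reliable ωB97M-V/def2-TZVP gives gas-phase barriers of 29.2 kcal/mol for the 2-methoxyphenyl member and 29.2 kcal/mol for the 1,3-dioxolan-2-yl member. By those values the two barriers are too close to rank. In toluene, by the same solvent shifts as above, they become 31.5 kcal/mol for the 2-methoxyphenyl member and 31.1 kcal/mol for the 1,3-dioxolan-2-yl member, so there the two barriers are too close to rank.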